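Step as drawn, for later: `C=CC[N+:3](=[CH2:9])[O-:6].FC(F)(F)[C:5]#[CH:7]>>C=CC[N:3]1[CH2:9][C:5](C(F)(F)F)=[CH:7][O:6]1`. Groups first, straight off the structures. In the nitrone `C=CC[N+:3](=[CH2:9])[O-:6]`, N3 carries a formal plus charge and has three neighbours: the oxygen O6 with its formal minus charge, the methylene carbon C9 through a double bond, and the allyl group through that group's saturated carbon. C9 bears two hydrogens and nothing else. O6 bears nothing beyond N3. The carbon-carbon double bond of the allyl group stands one carbon away from N3. In the alkyne `FC(F)(F)[C:5]#[CH:7]`, a triple bond joins C5 and C7. C5 bears the trifluoromethyl group, three fluorines on one carbon, and C7 is the terminal carbon with its one hydrogen. As drawn, from left to right, this step is a 1,3-dipolar cycloaddition of a nitrone to an alkyne.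

Now the bookkeeping of the bonds. Each partner brings two ends to the step: C9 and O6 from the nitrone, C5 and C7 from the alkyne. C9-C5 forms, a new bond from the methylene carbon to the carbon that carries the trifluoromethyl group. O6-C7 forms, a new bond from the oxygen to the terminal carbon. Two bonds form in all, and these two close a ring. C9-N3 drops to a single bond. C5-C7 drops to a double bond.

Walking round the drawn product `C=CC[N:3]1[CH2:9][C:5](C(F)(F)F)=[CH:7][O:6]1`: start at N3, go to C9, then C5, then C7, then O6, and back to N3. That makes a ring of five atoms, with one double bond in it, between C5 and C7. The formal charges on N3 and O6 are gone in this structure, and the product is drawn neutral. N3 still carries the allyl group and now sits between C9 and O6 in the ring. C9 is a ring methylene between N3 and C5. C5 still carries the trifluoromethyl group, which now stands on a ring carbon next to that methylene. C7 keeps its hydrogen and has O6 as its new neighbour. The double bond of the allyl group is drawn the same on both sides of the arrow.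

At B3LYP-D3(BJ)/def2-SVP in the gas phase: electronic energies, counted from the complex of the two partners; a bond's progress is the share made of its change in Wiberg bond order between the path's two ends. The step has a barrier of 9.3 kcal/mol and a reaction energy of -50.9 kcal/mol. At the saddle point C9-C5 measures 2.24 Å (bond order 0.30) and O6-C7 measures 2.07 Å (bond order 0.33). 29%: so far, on the mean, the two forming bonds have come at the saddle point; over 223 steps of the class, computed alike, the median is 31%, and the middle eight tenths run from 28% to 33%: this step lies at the lower edge of that span, within a point of its end. Cut in two at their median reaction energy, -43.3 kcal/mol, these steps part so: the more downhill half has its saddle points at a median of 29%, the other half at 32%: in this class the bonds have come less far at the saddle points of the more downhill steps; this step is of the more downhill half. Beside two other classes computed alike, from the most downhill on, each with its median reaction energy and the median of how far the bonds have come at its saddle points: this step's class, 223 steps: -43.3 kcal/mol, 31%; a six-electron ring closure of a dienylketene to a cyclohexa-2,4-dienone, 94 steps: -28.2 kcal/mol, 28%; a retro-hetero-Diels-Alder loss of carbon dioxide from a 3,6-dihydro-2-pyranone to a diene, 409 steps: -0.4 kcal/mol, 53%. On a next step of this step's class allow for 3 points to either side of the class's median: eight of ten or more of its steps lie within that; less far the more downhill that next step is.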